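`C[C@H:9]1[CH:6]=[C:2](C(=O)C(F)(F)F)[CH2:3][S:7]1(=O)=O>>C/[CH:9]=[CH:6]/[C:2](C(=O)C(F)(F)F)=[CH2:3].O=[S:7]=O`

`C[C@H:9]1[CH:6]=[C:2](C2CCC2)[CH2:3][S:7]1(=O)=O>>C/[CH:9]=[CH:6]/[C:2](C1CCC1)=[CH2:3].O=[S:7]=O`

As drawn, from left to right, either reaction is a cheletropic loss of sulfur dioxide from a 3-sulfolene to a diene.

Both reactions start from the same five-membered ring of S7, C9, C6, C2 and C3, in which S7 carries two doubly bonded oxygen atoms. C9 bears a methyl group and a hydrogen and is a stereocentre, C3 is a methylene carbon, and C6 and C2 are joined by the ring's one carbon-carbon double bond. In the trifluoroacetyl member and the cyclobutyl member alike, C9-S7 and C3-S7 break, and no new bond forms between atoms that were unbonded. C9-C6 rises to a double bond, C2-C3 rises to a double bond, and C6-C2 drops to a single bond. The one group that is changed sits on C2. In the trifluoroacetyl member, C2 bears a carbonyl carbon that carries a trifluoromethyl group; in the cyclobutyl member, it bears a carbon of a saturated four-membered ring. C2 keeps this group and stands next to C3, an atom that gives up its bond to S7. The products are sulfur dioxide, which holds S7, and an open-chain diene with the carbon chain C9, C6, C2, C3, the methyl group on C9 and the varied group on C2.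

The zero of both barriers is the reactant at its lowest located minimum; both levels use one set of geometries, optimised at B3LYP-D3(BJ)/def2-SVP; all barriers here are electronic energies in the gas phase; two barriers that lie 1.0 kcal/mol or less apart count as too close to call. At M06-2X/def2-TZVP the barrier is 30.9 kcal/mol for the trifluoroacetyl member and 32.7 kcal/mol for the cyclobutyl member; between the two lies a gap of 1.8 kcal/mol, the trifluoroacetyl member being the lower. The trifluoroacetyl member's barrier stands at 33.1 kcal/mol and the cyclobutyl member's at 34.5 kcal/mol at ωB97M-V/def2-TZVP: the trifluoroacetyl member has the lower barrier, by 1.4 kcal/mol. Between M06-2X/def2-TZVP and ωB97M-V/def2-TZVP the two barriers move by +2.2 kcal/mol (the trifluoroacetyl member) and +1.8 kcal/mol (the cyclobutyl member); taken as the cyclobutyl member's barrier less the trifluoroacetyl member's, the gap is +1.8 kcal/mol at M06-2X/def2-TZVP and +1.4 kcal/mol at ωB97M-V/def2-TZVP, a move of 0.4 kcal/mol. For the 397 pairs counted in this class, which 293 reactions make up, the same change of level moves a barrier by 2.1 kcal/mol in the median and a pair's gap by 0.2 kcal/mol, sizes without sign; eight of ten gaps move by 0.4 kcal/mol or less; counted over the 240 pairs whose gap is called at M06-2X/def2-TZVP: the same order at ωB97M-V/def2-TZVP in 227, the other order in none, too close to call in 13; the count takes in this pair too. As for a further pair of this class, the gap at ωB97M-V/def2-TZVP is estimated as the gap at M06-2X/def2-TZVP, plus or minus 0.4 kcal/mol in eight cases of ten; a barrier by itself moves by 2.1 kcal/mol in the median, at least twice as far as a gap (0.2 kcal/mol); these numbers are on the change of level alone, not on how true either level is. This pair's gap moves by 0.4 kcal/mol, within the allowance of 0.4 kcal/mol; the pair's order holds: the trifluoroacetyl member has the lower barrier at M06-2X/def2-TZVP and at ωB97M-V/def2-TZVP.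

How often such an estimate holds was counted on some computed cases of the class; for further cases it may hold less often.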